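`FC(F)(F)[C:8]#[N+:6][O-:4].c1coc([C:5]#[N:1])n1`

Start at the reacting atoms. C8 of the nitrile oxide `FC(F)(F)[C:8]#[N+:6][O-:4]` carries a trifluoromethyl group, and its other neighbour is N6, which is bonded to O4. C5 of the nitrile `c1coc([C:5]#[N:1])n1` carries an oxazole ring, attached through the ring carbon that stands between the ring oxygen and the ring nitrogen, and its triple bond runs to N1. The whole step as drawn: `FC(F)(F)[C:8]#[N+:6][O-:4].c1coc([C:5]#[N:1])n1>>FC(F)(F)[c:8]1[n:6][o:4][c:5](-c2ncco2)[n:1]1`. As drawn, from left to right, this step is a 1,3-dipolar cycloaddition of a nitrile oxide to a nitrile.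

The left side is two separate molecules, and the nitrile oxide bears formal charges, plus on N6 and minus on O4. The right side is one uncharged molecule, `FC(F)(F)[c:8]1[n:6][o:4][c:5](-c2ncco2)[n:1]1`: a five-membered oxadiazole ring with the atoms C8, N6, O4, C5 and N1 in that order round the ring. The trifluoromethyl group stands on C8 and the oxazole ring on C5. Two bonds form, C8-N1 and O4-C5. No drawn bond breaks outright. C8-N6 drops from a triple to a double bond, and N1-C5 drops from a triple to a double bond. The formal charges on N6 and O4 are gone on the product side.

Each reaction energy is taken between the separate, relaxed molecules of the two sides; all energies are electronic energies in the gas phase; only the level of the energy changes: the geometries are those of B3LYP-D3(BJ)/def2-SVP. The reaction energy of this step is -59.6 kcal/mol at B3LYP-D3(BJ)/def2-SVP, -54.6 kcal/mol at B3LYP-D3(BJ)/def2-TZVP: a shift of +5.0 kcal/mol. For this class (66 counted steps), shifts run from +4.7 kcal/mol to +6.2 kcal/mol in eight cases of ten, with a median of +5.7 kcal/mol; this step is among those counted and lies inside that span. For a further step of this class, the reaction energy at B3LYP-D3(BJ)/def2-TZVP is estimated as the one at B3LYP-D3(BJ)/def2-SVP plus 5.7 kcal/mol, allowing 1.0 kcal/mol, that span's farthest reach from its median; the margin tells how well the one level can stand in for the other in this class, not how accurate either is. Applied to this step, the rule turns -59.6 kcal/mol into -53.9 kcal/mol (plus 5.7 kcal/mol), where B3LYP-D3(BJ)/def2-TZVP gives -54.6 kcal/mol, 0.7 kcal/mol away, inside the margin.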